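At the reactant end of the path the anion is whole, and I read it the way I read any structure at my desk, drawing first. The reaction as drawn is `C[C@@:3](C1CCC1)([C:2](=[O:5])[O-:8])[N+:7](=[O:1])[O-:4]>>C/[C:3](C1CCC1)=[N+:7](\[O-:1])[O-:4].[C:2](=[O:5])=[O:8]`. As drawn, from left to right, this step is a loss of carbon dioxide from a nitroacetate anion.

The centre of the molecule is C3, a carbon with four different groups on it. One is the carboxylate, joined through C2 and carrying O5 and O8. One is the nitro group, joined through N7 and carrying O1 and O4. A methyl group and a ring of four carbons fill the other two positions. On the left, O8 and O4 are drawn negative and N7 positive, so the anion has one net negative charge.

Now the right side of the arrow. Carbon dioxide stands apart, made of C2, O5 and O8, and it carries no charge. C3 has three neighbours there: the methyl group, the ring and N7. O1 and O4 are both drawn negative and N7 positive, so the net negative charge stays with that fragment. Side by side, the two drawings have one bond that breaks, C2-C3, and no new bond. O8-C2 rises to a double bond. C3-N7 rises to a double bond too, and N7-O1 drops to a single bond. That is the bookkeeping I want to follow along the path.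

Before any number, the footing: unless something else is named, barriers are counted from the minimum at the reactant end of the path and given in electronic energy, in a conductor-like polarizable continuum model of water, at B3LYP-D3(BJ)/ma-def2-SVP (with p functions on hydrogen); the geometries were optimised in that medium too. Likewise, the charges are IAO charges and the bond orders are of Wiberg's kind, in the IAO basis.

Take C2-C3 as the bond to watch: the point at 6% of the stretch of the path in which the bonds change has an electronic energy at B3LYP-D3(BJ)/ma-def2-SVP (with p functions on hydrogen) in a conductor-like polarizable continuum model of water of 2.5 kcal/mol above the minimum at the reactant end of the path, with 1.66 Å for C2-C3 (bond order 0.79).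

Where does the transition state lie? 70% of the stretch of the path in which the bonds change lies before the transition state.

How high is the climb to it? The calculation finds a barrier of 14.3 kcal/mol above the minimum at the reactant end of the path, in electronic energy at B3LYP-D3(BJ)/ma-def2-SVP (with p functions on hydrogen) in a conductor-like polarizable continuum model of water. Beside it stands a barrier of 19.4 kcal/mol above the minimum at the reactant end of the path, in electronic energy at ωB97M-V/def2-TZVP//B3LYP-D3(BJ)/ma-def2-SVP (with p functions on hydrogen) in a conductor-like polarizable continuum model of water.

Is the transition state early or late? Early or late is judged here by the bond order: the breaking bond has come 76% of its way at the transition state (early under 40%, late over 60%), which makes it late; the place on the way, in per cent of the stretch, is a second measure.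

Then look at C2-C3 once more: the point at 76% of the stretch of the path in which the bonds change has an electronic energy at B3LYP-D3(BJ)/ma-def2-SVP (with p functions on hydrogen) in a conductor-like polarizable continuum model of water of 14.2 kcal/mol above the minimum at the reactant end of the path, with 2.37 Å for C2-C3 (bond order 0.16).

From the point at 76% of that stretch the energy has 4.8 kcal/mol yet to fall to the minimum at the product end of the path. The step has a reaction energy of 9.4 kcal/mol between the minima at the two ends of the path, in electronic energy at B3LYP-D3(BJ)/ma-def2-SVP (with p functions on hydrogen) in a conductor-like polarizable continuum model of water.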